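What happens, bond by bond and at what energy, in the step `O=[C:7]1[CH2:8][C@@:5](c2ccccc2)(c2ccc(F)cc2)[O:2]1>>O=[C:7]=[O:2].Fc1ccc([C:5](c2ccccc2)=[CH2:8])cc1`?

The reactant has a four-membered ring. Its members are O2, C7, C8 and C5, joined in that order and closed by the bond from C5 back to O2. C5 is a quaternary carbon: besides its two ring bonds it carries a phenyl group and a para-fluorophenyl group, and it has no hydrogen. On one side of it stands the ring oxygen O2, on the other the methylene carbon C8. C7 is the carbonyl carbon, so it bears a doubly bonded oxygen outside the ring and sits between O2 and C8. The fluorine sits on one aryl ring and on none of the reacting atoms.

Read across the arrow, the right side holds two separate molecules, so the ring has to open at two of its four bonds. Two bonds break: C8-C7 and C5-O2. These two share no atom. The other pair of the ring stays: C8-C5 rises to a double bond, which leaves an alkene with both aryl groups on C5. O2-C7 rises to a double bond, so C7 becomes the central carbon of carbon dioxide, with O2 and the carbonyl oxygen on either side of it.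

The step drawn here, read from left to right, is a loss of carbon dioxide from a beta-lactone ([2+2] cycloreversion to an alkene).

The forecaster reasoned that C5-O2 would be the weak link of the ring. It reasoned that stretching this bond would build up cationic character at C5 and that both aryl rings should stabilise it. The forecaster expected the departing oxygen to carry the matching negative charge in a carboxylate-like fragment. C8-C7 was thought to have no comparable stabilisation. The forecaster concluded that C8-C7 would let go only once C5-O2 was substantially broken and C8-C5 was gaining double-bond character. The two ring bonds would then break in sequence, and the path should run in two stages under a single transition state. The forecaster reasoned that the gain of carbon dioxide and a conjugated alkene would place that transition state early. It expected the two aryl groups to lower the barrier, and it judged the height accordingly.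

The answer now runs along the reaction path, from the reactant end toward the product end. What follows is electronic energy at B3LYP-D3(BJ)/def2-SVP in the gas phase wherever nothing else is named, with each barrier counted from the minimum at the reactant end of the path. By bond order is meant the Wiberg bond order in the IAO basis, by charge the IAO charge.

Where does the transition state lie? The transition state comes at 55% of the stretch of the path in which the bonds change. The two ring bonds that break are the thing to look at there. In the calculation, at 55% of the stretch of the path in which the bonds change the electronic energy at B3LYP-D3(BJ)/def2-SVP in the gas phase is 26.6 kcal/mol above the minimum at the reactant end of the path, with C8-C7 at 1.66 Å (bond order 0.71), C5-O2 at 2.30 Å (0.13).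

How high is that saddle point? The climb to it comes out as a barrier in electronic energy above the minimum at the reactant end of the path at B3LYP-D3(BJ)/def2-SVP in the gas phase that comes to 26.6 kcal/mol. Beside it stands a barrier in electronic energy above the minimum at the reactant end of the path at ωB97M-V/def2-TZVP//B3LYP-D3(BJ)/def2-SVP in the gas phase that comes to 34.0 kcal/mol. On the height, the blind forecast of 30.0 kcal/mol for the barrier in electronic energy above the minimum at the reactant end of the path at B3LYP-D3(BJ)/def2-SVP in the gas phase was 3.4 kcal/mol too high. The blind forecast that the transition state would be early does not hold: judged by how far the bond changes have come, the transition state is central.

Do C5-O2 and C8-C7 change together or one after the other? C5-O2 is further along than C8-C7 at the transition state. C5-O2 reaches half of its change at 35% of the stretch of the path in which the bonds change, and C8-C7 reaches half of its change at 68% of that stretch. The sequence: the blind forecast that C5-O2 would change before C8-C7 along the path holds: along the path C5-O2 changes before C8-C7. As for the shape of the path, the forecast that the path would run in two stages does not hold: along the path the bonds change in one stage.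

Past the saddle point, the same two ring bonds are the thing to read once more. At 95% of the stretch of the path in which the bonds change the electronic energy at B3LYP-D3(BJ)/def2-SVP in the gas phase is 2.9 kcal/mol above the minimum at the reactant end of the path, with C8-C7 at 2.21 Å (bond order 0.12), C5-O2 at 2.54 Å (0.01).

The point at 95% of that stretch is not the path's end: its energy stands 20.6 kcal/mol above the minimum at the product end of the path. The calculation finds a -17.7 kcal/mol reaction energy in electronic energy between the minima at the two ends of the path at B3LYP-D3(BJ)/def2-SVP in the gas phase.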